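`N#CC[C:5](=[O:4])[CH:3]=[C:2]=[O:1].CS(=O)(=O)/[N:9]=[CH:6]/C>>CS(=O)(=O)[N:9]1[C:2](=[O:1])[CH:3]=[C:5](CC#N)[O:4][C@H:6]1C`

`c1cc([C:5]([CH:3]=[C:2]=[O:1])=[O:4])co1.CS(=O)(=O)/[N:9]=[CH:6]/C>>CS(=O)(=O)[N:9]1[C:2](=[O:1])[CH:3]=[C:5](c2ccoc2)[O:4][C@H:6]1C`

The pair shown is made of two reactions of a single class: from left to right as drawn, a [4+2] cycloaddition of an alpha-oxoketene with an imine to a 2,3-dihydro-1,3-oxazin-4-one each time.

In both reactions the imine on the left-hand side is the same molecule: N9 is double-bonded to C6, N9 carries a methylsulfonyl group and C6 carries a methyl group. Its partner in each case is a ketene with a carbonyl group attached: O1 is double-bonded to C2, C2 is double-bonded to C3, C3 is single-bonded to C5, and C5 is double-bonded to O4. The right-hand side of each reaction is a single molecule. Two bonds form, O4-C6 and C2-N9, and each joins the two molecules of the left-hand side. Each product holds a six-membered ring, closed through both new bonds. The ring runs through N9, C2, C3, C5, O4 and C6. No pair of atoms bonded on the left-hand side is parted on the right-hand side. C6-N9, O4-C5 and C3-C2 each drop to a single bond, and C5-C3 rises to a double bond. The one group changed from member to member stands on C5. In the cyanomethyl member it is a methylene carbon bearing a cyano group; in the 3-furyl member it is a furan ring, bound to C5 through a ring carbon that has no bond to the ring oxygen. On both sides the group sits directly on C5, an atom whose bonds to O4 and C3 change. On the right-hand side O4 lies between C5 and C6, and C3 lies between C5 and C2.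

Either member's reaction energy is a difference between the separate, relaxed molecules of the two sides: right-hand side less left-hand side; only the level changes; the reaction energies stay electronic and in the gas phase; structures are not part of the comparison: reactants and products are those optimised at B3LYP-D3(BJ)/def2-SVP for both levels; two reaction energies within 1.0 kcal/mol of each other are too close to call; otherwise the more negative one is named as the lower. The cyanomethyl member's reaction energy at M06-2X/def2-TZVP amounts to -32.4 kcal/mol, the 3-furyl member's to -35.4 kcal/mol; the 3-furyl member's reaction energy is the lower of the two, by 3.0 kcal/mol. Taken at ωB97M-V/def2-TZVP, the reaction energy is -31.5 kcal/mol in the cyanomethyl member's case and -33.9 kcal/mol in the 3-furyl member's; the difference comes to 2.4 kcal/mol, and the lower value belongs to the 3-furyl member. On paper, the 3-furyl member's reaction forwards and the cyanomethyl member's backwards add up to an exchange, whose energy is the 3-furyl member's reaction energy less the cyanomethyl member's. Between M06-2X/def2-TZVP and ωB97M-V/def2-TZVP the shifts in reaction energy are +0.9 kcal/mol for the cyanomethyl member, +1.5 kcal/mol for the 3-furyl member: the difference goes from -3.0 kcal/mol to -2.4 kcal/mol, a change of 0.6 kcal/mol. From 35 reactions of this class 40 pairs were formed and counted: by size, reaction energies shift by 0.9 kcal/mol in the median and differences change by 0.4 kcal/mol; eight in ten differences change by no more than 0.6 kcal/mol; ranking is possible at M06-2X/def2-TZVP for 30 pairs: at ωB97M-V/def2-TZVP the ranking comes out the same in 28, opposite in none, too close to call in 2; that count includes this pair. In the case of one more pair from this class, the difference at M06-2X/def2-TZVP serves as the estimate at ωB97M-V/def2-TZVP, to within 0.6 kcal/mol eight times out of ten; of the 30 ranked pairs the ranking survives in 28; the 0.4 kcal/mol of a difference compares with 0.9 kcal/mol for a reaction energy on its own: at least double; what is measured is the change of level, not the error of either level. For this pair the rule is off by 0.6 kcal/mol, a miss within the 0.6 kcal/mol that covers eight pairs in ten; and the 3-furyl member keeps the lower reaction energy from M06-2X/def2-TZVP to ωB97M-V/def2-TZVP.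

How often such an estimate holds was counted on some computed cases of the class; for further cases it may hold less often.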